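`CC[N+:1](=[CH2:7])[O-:8].N#CC[CH:3]=[CH2:2]`

Two bonds have to be made: C7-C3 forms and O8-C2 forms. I start from there. The partners are `CC[N+:1](=[CH2:7])[O-:8]` and `N#CC[CH:3]=[CH2:2]`. In the one, C7 is a methylene carbon drawn with a double bond to N1, and N1 carries the ethyl group and O8. N1 is drawn with a positive formal charge, O8 with a negative one. In the other, C2 is the methylene end of the alkene. C3 carries the chain that ends in the cyano group.

I join the ends. C7 goes to C3. O8 goes to C2. C7-N1 drops to a single bond. C3-C2 drops to a single bond. The formal charges on N1 and O8 are gone in the product `CC[N:1]1[CH2:7][C@@H:3](CC#N)[CH2:2][O:8]1`. As drawn, it holds a ring of five members, and C3 is now a stereocentre.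

At the saddle point the reacting atoms form a ring of five atoms, and its shape is endo. The geometries of the saddle point and of the minima on both sides were optimised at B3LYP-D3(BJ)/def2-SVP. Every other level is a single point on those structures.

Now I need energies, and a convention comes before them: energies are given in electronic energy at B3LYP-D3(BJ)/def2-SVP in the gas phase, unless something else is named, and a barrier is counted from the separated molecules.

How high is the barrier? At the geometry's own level the calculation finds a 6.7 kcal/mol barrier in electronic energy above the separated molecules at B3LYP-D3(BJ)/def2-SVP in the gas phase. What does closing the ring give back? The same treatment yields a reaction energy in electronic energy between the separate, relaxed molecules of the two sides at B3LYP-D3(BJ)/def2-SVP in the gas phase that comes to -30.4 kcal/mol.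

What does each further level make of this saddle point? I take them by name. I begin with the level that keeps the exchange-correlation recipe and swaps the basis set. It puts the step at a 5.9 kcal/mol barrier in electronic energy above the separated molecules at B3LYP-D3(BJ)/6-31G(d)//B3LYP-D3(BJ)/def2-SVP in the gas phase. For the shift, going from B3LYP-D3(BJ)/def2-SVP to B3LYP-D3(BJ)/6-31G(d)//B3LYP-D3(BJ)/def2-SVP, in electronic energy in the gas phase, moves the barrier, counted from the separated molecules, by 0.7 kcal/mol, which counts as about the same.

Next I keep that second basis set and change the recipe. The single points come out as a 7.5 kcal/mol barrier in electronic energy above the separated molecules at M06-2X/6-31G(d)//B3LYP-D3(BJ)/def2-SVP in the gas phase. Here going from B3LYP-D3(BJ)/def2-SVP to M06-2X/6-31G(d)//B3LYP-D3(BJ)/def2-SVP, in electronic energy in the gas phase, moves the barrier, counted from the separated molecules, by 0.9 kcal/mol, which counts as about the same. The product side stands at a reaction energy in electronic energy between the separate, relaxed molecules of the two sides at M06-2X/6-31G(d)//B3LYP-D3(BJ)/def2-SVP in the gas phase that comes to -40.6 kcal/mol.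

Two levels share the third basis set. One of them has a 9.1 kcal/mol barrier in electronic energy above the separated molecules at PBE0-D3(BJ)/def2-TZVP//B3LYP-D3(BJ)/def2-SVP in the gas phase. Against the geometry's own level, going from B3LYP-D3(BJ)/def2-SVP to PBE0-D3(BJ)/def2-TZVP//B3LYP-D3(BJ)/def2-SVP, in electronic energy in the gas phase, raises the barrier, counted from the separated molecules, by 2.5 kcal/mol.

One level is left. It assigns the step a 13.3 kcal/mol barrier in electronic energy above the separated molecules at ωB97X-D/def2-TZVP//B3LYP-D3(BJ)/def2-SVP in the gas phase. As for its shift, going from B3LYP-D3(BJ)/def2-SVP to ωB97X-D/def2-TZVP//B3LYP-D3(BJ)/def2-SVP, in electronic energy in the gas phase, raises the barrier, counted from the separated molecules, by 6.7 kcal/mol. Outside that comparison, ωB97M-V/def2-TZVP, which benchmarks usually find more accurate, gives this step a barrier of 12.0 kcal/mol and a reaction energy of -33.7 kcal/mol on the same geometries.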